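`C=C[C:5]#[N+:2][O-:7].CC[C:1](C)=[S:6]`

A vinyl group sits on C5 of `C=C[C:5]#[N+:2][O-:7]`, and a methyl and an ethyl group sit on C1 of `CC[C:1](C)=[S:6]`; the reaction as drawn is `C=C[C:5]#[N+:2][O-:7].CC[C:1](C)=[S:6]>>C=C[C:5]1=[N:2][O:7][C@:1](C)(CC)[S:6]1`. The step drawn here, read from left to right, is a 1,3-dipolar cycloaddition of a nitrile oxide to a thiocarbonyl group. The nitrile oxide is a chain of three atoms: C5 is triply bonded to N2, which carries the formal positive charge, and O7, singly bonded to N2, carries the formal negative charge. The other molecule on the left is a thioketone, in which C1 is doubly bonded to S6 and bears no hydrogen. On the right stands a single molecule, `C=C[C:5]1=[N:2][O:7][C@:1](C)(CC)[S:6]1`, with no formal charges and a five-membered ring of C5, N2, O7, C1 and S6. Two bonds are new: C5-S6 joins the nitrile oxide's carbon to sulfur, and O7-C1 joins its oxygen to the thiocarbonyl carbon. No pair of atoms bonded on the left is parted on the right. S6-C1 drops to a single bond, and C5-N2, triple on the left, is drawn double on the right. C5 has three neighbours in the product, the vinyl carbon, N2 and S6, where it had two. C1 has four different substituents, O7, S6, the methyl group and the ethyl group, and the product is drawn with one configuration at that centre. The two levels differ in how the energy is computed, not in the structures: the geometries are those of B3LYP-D3(BJ)/def2-SVP; a reaction energy is the difference between the separate, relaxed molecules of the two sides; the energies are electronic, in the gas phase. From B3LYP-D3(BJ)/def2-SVP to B3LYP-D3(BJ)/def2-TZVP this step's reaction energy goes from -42.8 kcal/mol to -39.5 kcal/mol, a shift of +3.3 kcal/mol. In this class, with 71 steps counted, shifts run from +1.0 kcal/mol to +3.2 kcal/mol in eight cases of ten, with a median of +2.3 kcal/mol; among those counted, this step lies over that span. With a further step of this class in hand, add 2.3 kcal/mol to its reaction energy at B3LYP-D3(BJ)/def2-SVP to estimate the one at B3LYP-D3(BJ)/def2-TZVP, allowing 1.3 kcal/mol, that span's farthest reach from its median; what the margin covers is the shift's spread among the counted steps, not the error of either level. Applied to this step, the rule turns -42.8 kcal/mol into -40.5 kcal/mol (plus 2.3 kcal/mol); the value computed at B3LYP-D3(BJ)/def2-TZVP is -39.5 kcal/mol; the difference, 1.0 kcal/mol, is inside the margin; a step beyond the span's end nearer the median can still lie inside the margin, which is the span's longer side. This step's reaction energy is better taken from ωB97M-V/def2-TZVP, which on the same geometries gives -49.6 kcal/mol.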